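Begin with the ring of five atoms in which the bonds change at the saddle point, and with the reaction that holds them: `CC(=O)[C:4]#[N+:1][O-:7].C[C:5]#[C:8]C=O>>CC(=O)[c:4]1[n:1][o:7][c:5](C)[c:8]1C=O`. As drawn, from left to right, this step is a 1,3-dipolar cycloaddition of a nitrile oxide to an alkyne.

What do you have on the left? The first molecule is `CC(=O)[C:4]#[N+:1][O-:7]`. Read it from its methyl end: the methyl group sits on a carbonyl carbon, and this acetyl group sits on C4. C4 carries a triple bond to N1, which has a formal positive charge. N1 in turn carries O7, which has a formal negative charge. So three of the reacting atoms are linked in the order C4, N1, O7, with a carbon at one end and an oxygen at the other.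

And the second molecule? That is `C[C:5]#[C:8]C=O`, and it supplies the other two atoms. Its triple bond joins C5 and C8. C5 bears a methyl group, and C8 bears a formyl group.

Which atoms meet? C4 meets C8, and O7 meets C5, so two bonds form: C4-C8 and O7-C5. Which bond breaks? None, as drawn. The links N1-O7, C4-N1 and C8-C5 all remain, and C4-N1 and C8-C5 are triple bonds on the left and ring bonds on the right.

What is new in the product, `CC(=O)[c:4]1[n:1][o:7][c:5](C)[c:8]1C=O`? It has a ring, running C4, N1, O7, C5, C8 and closed by the two new bonds. C4 now bears the acetyl group in the ring, C5 the methyl group and C8 the formyl group, and the formal charges on N1 and O7 are gone.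

Counted from the separated molecules; in this class two molecules meet at the saddle point; all at B3LYP-D3(BJ)/def2-SVP in the gas phase, the geometries and harmonic frequencies too. The energy that vibrations keep at absolute zero, the zero-point energy, differs between starting point and saddle point: that difference is added. 7.4 kcal/mol in electronic energy, 8.1 kcal/mol with zero-point energy: a correction of +0.7 kcal/mol. Over 118 counted reactions of the class: a median of +0.6 kcal/mol, +0.3 kcal/mol to +1.0 kcal/mol for four in five. Among these reactions a correction of +0.6 kcal/mol brought the electronic barrier to the one with zero-point energy, within a margin of 0.4 kcal/mol, in at least four cases in five. Here: 7.4 kcal/mol plus 0.6 kcal/mol makes 8.0 kcal/mol, against 8.1 kcal/mol computed: 0.1 kcal/mol apart, inside the margin.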